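What exactly changes in this step, and at which atoms?

Let us read it off the drawing, group by group: `[H]/N=[C:2](/C)[CH:8](C)/[C:9](O)=[N:4]/C>>[H]/N=[C:2](/C)[N:4](C)/[C:9](O)=[CH:8]\C`. Steps of two public data sets, computed anew, with the same pattern of forming, breaking and order-changing bonds between the same elements make up its class. Take the left side, the reactant. Its reacting atoms make a chain of three carbons and one nitrogen: C2, C8, C9, N4. C2 is an imine carbon: it bears a methyl group, a double bond to a nitrogen that carries one hydrogen, and a single bond to C8. C8 stands next to it and bears one hydrogen and a methyl group, with a single bond onward to C9. C9 bears a hydroxyl group and is joined to N4 by a double bond. N4 bears a methyl group.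

Now look at the two ends of that chain. C2 and N4 have no bond between them in the reactant, and C8 and C9 lie between them. The imine unit on C2, with its methyl group, is the fragment that changes its partner: C2-C8 breaks, and N4-C2 forms in the same step. C9-C8 rises to a double bond, and N4-C9 drops to a single bond. At the saddle point, C2, C8, C9 and N4 form a ring of four atoms. No hydrogen changes its atom in this step.

What is new in the product is this: N4 now bears three carbons, namely C2, C9 and its methyl group, and C9, still with its hydroxyl group, is double-bonded to C8, which keeps its hydrogen and its methyl group.

Barriers from the minimum at the reactant end of the path, in electronic energy, in the gas phase, on geometries optimised at B3LYP-D3(BJ)/def2-SVP. This step's barrier is 57.6 kcal/mol at B3LYP/def2-SVP and 57.1 kcal/mol at B3LYP-D3(BJ)/def2-SVP: it moves by -0.5 kcal/mol. Of its class 282 steps are computed alike: for them that move has a median of -0.1 kcal/mol, and eight of ten lie between -0.8 kcal/mol and +0.5 kcal/mol: this step lies inside that span. A small median move, -0.1 kcal/mol: what counts on a next step of this class computed alike is the allowance, 0.7 kcal/mol around the barrier at B3LYP/def2-SVP with the median added: it held in eight of ten or more of these steps. For this step too the sum came within the allowance: 57.5 kcal/mol, 0.4 kcal/mol from its barrier at B3LYP-D3(BJ)/def2-SVP; taken as it is, the barrier at B3LYP/def2-SVP misses that at B3LYP-D3(BJ)/def2-SVP by 0.5 kcal/mol; this step is itself among the 282 steps counted.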